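How far does the barrier of this step differ when I take another level of theory?

Take the structures as drawn, `c1cc(S[C:4]([O:8][CH2:6][CH:9]=[CH2:3])=[S:5])co1>>c1cc(S[C:4](=[O:8])[S:5][CH2:3][CH:9]=[CH2:6])co1`. C4 carries three heteroatoms: O8, S5 on a double bond, and a further sulfur that ties C4 to a furan ring. O8 carries a chain of three carbons: the methylene C6, then C9, then the terminal C3, which is joined to C9 by a double bond. In the product C3 is the methylene and sits on S5, and the double bond lies between C9 and C6. So S5-C3 is the new bond and O8-C6 is the bond that breaks. C4-O8 rises to a double bond and S5-C4 drops to a single bond. C6-C9 gains double-bond character and C9-C3 drops to a single bond. The furan ring and its sulfur are drawn alike on both sides.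

As drawn, from left to right, this step is a [3,3] rearrangement of an O-allylic thiono compound to the S-allylic thiolo compound, drawn as one step.

Your question needs one thing settled: what stays fixed. The saddle point and the minima on both sides were optimised at B3LYP-D3(BJ)/def2-SVP, and each other level is a single point on those geometries. At the saddle point the reacting atoms form a ring of six atoms, and its shape is a boat. For what comes now, the level is B3LYP-D3(BJ)/def2-SVP in the gas phase, the energies are given in electronic energy and a barrier is counted from the reactant at its lowest located minimum, unless something else is named.

Three questions are open. What does each of the other levels do to the barrier? How high is the barrier at each level? And what is the reaction energy at each?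

Begin with the dispersion term. At B3LYP-D3(BJ)/def2-SVP, in electronic energy, the D3(BJ) dispersion term lowers the barrier, counted from the reactant at its lowest located minimum, by 1.6 kcal/mol. Two of the other levels share a functional and differ in basis set, so take them as a pair. For the first of them, from B3LYP-D3(BJ)/def2-SVP to M06-2X/6-311+G(d,p)//B3LYP-D3(BJ)/def2-SVP the barrier, counted from the reactant at its lowest located minimum, rises by 5.4 kcal/mol; both barriers are in electronic energy in the gas phase. For the second, from B3LYP-D3(BJ)/def2-SVP to M06-2X/6-31G(d)//B3LYP-D3(BJ)/def2-SVP the barrier, counted from the reactant at its lowest located minimum, rises by 6.8 kcal/mol; both barriers are in electronic energy in the gas phase. Two further levels form a second pair of the same kind. For its first member, from B3LYP-D3(BJ)/def2-SVP to PBE0-D3(BJ)/def2-SVP//B3LYP-D3(BJ)/def2-SVP the barrier, counted from the reactant at its lowest located minimum, rises by 2.8 kcal/mol; both barriers are in electronic energy in the gas phase. For its second member, from B3LYP-D3(BJ)/def2-SVP to PBE0-D3(BJ)/def2-TZVP//B3LYP-D3(BJ)/def2-SVP the barrier, counted from the reactant at its lowest located minimum, rises by 1.8 kcal/mol; both barriers are in electronic energy in the gas phase.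

And the barriers themselves, level by level? Keeping the structures of the saddle point and of the minima on both sides as B3LYP-D3(BJ)/def2-SVP gave them, the barrier in electronic energy above the reactant at its lowest located minimum in the gas phase is 24.9 kcal/mol at B3LYP-D3(BJ)/def2-SVP, 26.5 kcal/mol at B3LYP/def2-SVP, 30.3 kcal/mol at M06-2X/6-311+G(d,p), 31.7 kcal/mol at M06-2X/6-31G(d), 27.7 kcal/mol at PBE0-D3(BJ)/def2-SVP and 26.7 kcal/mol at PBE0-D3(BJ)/def2-TZVP.

Now the reaction energies, in the same order of levels. The level of the geometry comes to a -14.0 kcal/mol reaction energy at B3LYP-D3(BJ)/def2-SVP in the gas phase, in electronic energy, between the reactant and the product, each at its lowest located minimum. Next stands a -13.1 kcal/mol reaction energy at B3LYP/def2-SVP//B3LYP-D3(BJ)/def2-SVP in the gas phase, in electronic energy, between the reactant and the product, each at its lowest located minimum. The first pair has a -14.1 kcal/mol reaction energy at M06-2X/6-311+G(d,p)//B3LYP-D3(BJ)/def2-SVP in the gas phase, in electronic energy, between the reactant and the product, each at its lowest located minimum. Its partner level has a -11.9 kcal/mol reaction energy at M06-2X/6-31G(d)//B3LYP-D3(BJ)/def2-SVP in the gas phase, in electronic energy, between the reactant and the product, each at its lowest located minimum. The second pair has a -14.2 kcal/mol reaction energy at PBE0-D3(BJ)/def2-SVP//B3LYP-D3(BJ)/def2-SVP in the gas phase, in electronic energy, between the reactant and the product, each at its lowest located minimum. Its partner level brings a -16.2 kcal/mol reaction energy at PBE0-D3(BJ)/def2-TZVP//B3LYP-D3(BJ)/def2-SVP in the gas phase, in electronic energy, between the reactant and the product, each at its lowest located minimum.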